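What barrier does this step have, where does it stand among the steps of its class, and what is to be allowed for on a next step of that class? The reacting atoms and the groups on them can be read off the drawn reaction, `C[C:1]#[N+:4][CH2-:6].C[C:2](C1CC1)=[CH2:7]>>C[C:1]1=[N:4][CH2:6][CH2:7][C@:2]1(C)C1CC1`. As drawn, from left to right, this step is a 1,3-dipolar cycloaddition of a nitrile ylide to an alkene. In the nitrile ylide `C[C:1]#[N+:4][CH2-:6]`, C1 carries a methyl group and is triply bonded to N4, which bears the formal positive charge. N4 is joined to C6, a methylene end with the formal negative charge. The alkene `C[C:2](C1CC1)=[CH2:7]` has its double bond between C2 and C7. C2 carries a methyl group and a cyclopropyl group, a three-membered ring attached through one of its carbons, and C7 is a methylene end with two hydrogens. Two bonds form: C1-C2 joins the methyl-bearing end of the ylide to the disubstituted alkene carbon, and C6-C7 joins the two methylene ends. C2-C7 drops to a single bond. The product `C[C:1]1=[N:4][CH2:6][CH2:7][C@:2]1(C)C1CC1` is a neutral five-membered ring with a double bond from C1 to N4, and C2 is now a quaternary stereocentre. On geometries from B3LYP-D3(BJ)/def2-SVP throughout: electronic energies in the gas phase, with barriers from the separated molecules. 5.3 kcal/mol at B3LYP-D3(BJ)/def2-SVP, 7.4 kcal/mol at B3LYP-D3(BJ)/def2-TZVP: this step's barrier moves by +2.1 kcal/mol between the two. The class's own record, 105 steps computed alike: a median move of +1.8 kcal/mol, eight of ten from +1.4 kcal/mol to +2.2 kcal/mol: this step lies inside that span. Take the barrier at B3LYP-D3(BJ)/def2-SVP of a next step computed alike and add the median of its class; the barrier at B3LYP-D3(BJ)/def2-TZVP should lie within 0.4 kcal/mol of that: the sum lay that near in eight of ten or more of the steps counted. This step's own barriers, 5.3 kcal/mol at B3LYP-D3(BJ)/def2-SVP and 7.4 kcal/mol at B3LYP-D3(BJ)/def2-TZVP, differ by 2.1 kcal/mol; the class's median added gives a sum of 7.1 kcal/mol, 0.3 kcal/mol away: within the allowance. This step is not among the 105 steps counted.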